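`C=[C:9]=[N:6][C:7](C)=[C:3]=C`

Which of the bonds C9-C3, C7-C3, C7-N6 and N6-C9 have to be made and which have to be broken in `C=[C:9]=[N:6][C:7](C)=[C:3]=C>>C=[C:9]1[C:3](=C)[C:7](C)=[N:6]1`? This step is classed by the bonds that change in it: a carbon-carbon bond forms, a carbon-nitrogen single bond becomes a double bond, a carbon-carbon double bond becomes a single bond and a carbon-nitrogen double bond becomes a single bond; the other members are steps that start from one molecule, taken from a public data set and computed anew, that share this pattern. In the steps of one class the same bonds change and the same ones share an atom; the members have at most 10 non-hydrogen atoms.

The reactant is one open molecule, a chain of six non-hydrogen atoms with a methyl group on C7. One end of the chain is a ketenimine unit: C9 is double-bonded to a terminal methylene group and to N6. The other end is an allene unit: C3 is double-bonded to C7 and to a terminal methylene group. A single bond from N6 to C7 joins the two units. C9 and C3 are the middle atoms of their units, each bears no hydrogen, and N6 and C7 stand between them in the chain. C9-C3 is the new bond, formed between these two middle carbons. C7-C3 drops to a single bond, N6-C9 drops to a single bond, and C7-N6 rises to a double bond. The product is a four-membered ring closed by C9-C3, in which C9 and C3 each carry a methylene group outside the ring by a double bond, and C7 carries the methyl group beside its double bond to N6.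

The geometries come from B3LYP-D3(BJ)/def2-SVP; the barriers, electronic energies in the gas phase, count from the minimum at the reactant end of the path. At M06-2X/def2-TZVP this step's barrier is 31.3 kcal/mol, at ωB97M-V/def2-TZVP 29.3 kcal/mol: a move by -2.0 kcal/mol. Among the 289 steps of its class computed alike the median move is -2.1 kcal/mol; between -2.8 kcal/mol and -1.5 kcal/mol lie eight of ten: this step lies inside that span. For a next step of this class computed alike, add the class's median to its barrier at M06-2X/def2-TZVP and allow 0.7 kcal/mol either way for the barrier at ωB97M-V/def2-TZVP: it held in eight of ten or more of these steps. If nothing is added, this step's barrier at M06-2X/def2-TZVP is 2.0 kcal/mol off the one at ωB97M-V/def2-TZVP; adding the median gives 29.2 kcal/mol and leaves 0.1 kcal/mol: within the allowance. The 289 steps counted include this step.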